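On seeing `c1c([C@H]2Sc3[c:2](nc(N)nc3NC2)[O-:9])cccc1.[CH3:5][Cl:6]>>c1(N)nc2NC[C@H](Sc2[c:2]([O:9][CH3:5])n1)c1ccccc1.[Cl-:6]`, the forecaster pictured O9 attacking C5 along the axis of the C5-Cl6 bond, with chloride leaving from the far side.

In kind, the step is an SN2 attack on an alkyl halide by an aryloxide.

In the drawing, O9 carries the formal negative charge and stands on the ring carbon C2, while C5 bears three hydrogens and the chlorine. One bond forms, O9-C5, and one breaks, C5-Cl6. What, then, should set the height of the barrier? The forecaster reasoned that it would depend mainly on how available the charge on O9 was and how well chloride could leave. It judged O9 a fairly weak oxygen nucleophile for an anion. It reasoned that the negative charge would be spread into the ring. It argued that O9 would have to draw that charge back to bond, at a cost in energy. The forecaster reasoned that the attraction between the two partners would add to the climb, since none of it would be recovered at the transition state. It expected C5-Cl6 to be stretched beyond its normal length at the transition state. It expected O9-C5 to stay beyond its final length there. The forecaster concluded with one figure for the barrier and one for each of these two lengths.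

Each of those figures needs a number to answer it, and the barrier comes before the rest. What has to be known before any energy can be read?

The source of energies and coordinates is OrbMol v2 (a neural network potential).

Gas-phase free energy (1 atm, 298 K, low modes after Grimme) is meant, counted from the complex of the two partners, except where stated.

How high is the climb, on those terms? The calculation returns a barrier of 18.1 kcal/mol. The blind guess of 19.0 kcal/mol for the barrier proved 0.9 kcal/mol too high. One initial conformer underlies the barrier.

The next thing to ask about is the geometry of the saddle point. What angle do the three reacting atoms make there? The computed structure shows an angle O9-C5-Cl6 of 177° at the saddle.

Has charge moved between the two partners, and how far have the bonds changed? Both questions need a definition: GFN2-xTB yielded charges and Wiberg bond orders. On the first question, the substrate has given up charge at the transition state, and the chloromethane has taken up charge at the saddle point. On the second, the saddle point shows O9-C5 with a bond order of 0.38 at the saddle point, C5-Cl6 with a bond order of 0.49 and C2-O9 with a bond order of 1.38.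

That leaves the lengths, and a length means little without a reference. For the bond that breaks, the reference is C5-Cl6 measuring 1.81 Å at the start of the path. Set beside it stands C5-Cl6 measuring 2.27 Å in the transition state. The forecast of 2.13 Å for C5-Cl6 proved 0.14 Å too short.

The bond that forms needs a reference of its own, and the calculation supplies O9-C5 measuring 1.46 Å at the path's end. The saddle point, for its part, has an O9-C5 length of 1.98 Å in the transition structure. The guess of 1.97 Å for O9-C5 proved 0.01 Å too short. The potential aims to copy ωB97M-V in def2-TZVPD.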